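Bonds made and broken in `O=[C:1]1[O:11][C@@H:10]2[CH:3]=[CH:2][C@@:6]1(F)[CH:9]=[C:4]2c1ncco1>>O=[C:1]=[O:11].F[c:6]1[cH:2][cH:3][cH:10][c:4](-c2ncco2)[cH:9]1`: C6-C1 and C10-O11 break, and no new bond forms between atoms that start apart. As drawn, from left to right, this step is a retro-Diels-Alder loss of carbon dioxide from the bicyclic adduct of a 2-pyrone and an alkyne.

The reactant has two bridgehead carbons, C6 and C10, joined by three bridges of two atoms each: the lactone bridge of C1 and O11, the pair C2 and C3, and the pair C9 and C4. C6 bears fluorine. C10 bears a hydrogen. C1 carries the carbonyl oxygen and is singly bonded to O11. The drawn double bonds of the carbon skeleton are C2-C3 and C9-C4, and the six carbons C6, C2, C3, C10, C4 and C9 make up a six-membered ring that the lactone bridge spans from C6 to C10. C4 bears the oxazole ring, attached through the oxazole carbon between its nitrogen and oxygen. C2, C3 and C9 each bear a hydrogen.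

C1 departs with both its oxygens as `O=[C:1]=[O:11]`, and O11-C1 rises to a double bond. What is new in the other product, `F[c:6]1[cH:2][cH:3][cH:10][c:4](-c2ncco2)[cH:9]1`, is a benzene ring on those six carbons: C6 now has fluorine as its one substituent, C10 keeps just its hydrogen, and the fluorine and the oxazole ring stand meta to each other across C9.

The two barriers told here count from the reactant at its lowest located minimum; in this class one molecule passes through the saddle point; all at B3LYP-D3(BJ)/def2-SVP in the gas phase, the geometries and harmonic frequencies too. A barrier with zero-point energy is the electronic barrier plus the change in the energy that vibrations retain at absolute zero. -1.7 kcal/mol: that is the correction of this step, whose barrier is 14.2 kcal/mol in electronic energy and 12.5 kcal/mol with zero-point energy. Counted over 356 of the class's steps, the correction has a median of -1.7 kcal/mol; the middle four fifths reach from -1.9 kcal/mol to -1.5 kcal/mol; the step told here lies inside that range. An estimate for a further step of the class: its electronic barrier with 1.7 kcal/mol taken off, give or take 0.2 kcal/mol; at least four counted steps in five bear that out. Applied here the rule yields 12.5 kcal/mol, the calculation 12.5 kcal/mol; that leaves 0.0 kcal/mol, which is inside the margin.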